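Two bonds change in `[C@H]1(N(Cc2c[n:6]c3c(cccc3)c2)C1)Cn1ccc(nc1=O)C(F)(F)F.c1c(ccc(F)c1)[CH2:2][Br:9]>>n1(C[C@H]2CN2Cc2cc3c(cccc3)[n+:6](c2)[CH2:2]c2ccc(F)cc2)ccc(C(F)(F)F)nc1=O.[Br-:9]`: N6-C2 forms and C2-Br9 breaks. The step is a halide displacement at carbon by the ring nitrogen of a pyridine-type heteroarene. N6 is a ring nitrogen of the substrate, and C2 is the methylene carbon of the fluorobenzyl bromide, where it is bonded to Br9 and to the fluorinated benzene ring. In the product N6 bears the fluorobenzyl group and a formal positive charge, and Br9 stands alone as bromide. How high is the barrier of this step? Which kind of energy is being quoted, and from which zero is the count made? One saddle point can carry several correct numbers, so each of these questions needs its own answer.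

Behind both geometries and energies stands the neural network potential OrbMol v2. Here, gas-phase electronic energy is meant, measured from the separate molecules, where nothing else is named. On this convention the step has a barrier that comes to 20.8 kcal/mol above the separate molecules, in electronic energy. What happens to that number when the bare electronic energy gives way to free energy? In the treatment of low modes after Grimme, the entropy of each vibration lies between that of a harmonic oscillator and that of a free rotor, a softer vibration lying closer to the rotor, while zero-point energy and enthalpy stay harmonic. On the scale of free energy (298 K and 1 atm, low modes after Grimme), the barrier counted from the separate molecules stands 15.7 kcal/mol above its value in electronic energy. On that footing the step has a barrier that comes to 36.5 kcal/mol above the separated molecules, in free energy. One initial conformer underlies the barrier.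

What number appears when the substrate and the fluorobenzyl bromide are taken in contact with each other, as one partnered minimum, and the count is made from there? The same saddle point then has a barrier that comes to 30.7 kcal/mol above the partners' complex, in electronic energy. Between the two zeros, from the complex of the two partners the electronic barrier is 9.9 kcal/mol higher than from the isolated molecules. The free-energy counterpart is a barrier that comes to 31.4 kcal/mol above the complex of both partners, in free energy. The potential approximates ωB97M-V/def2-TZVPD.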